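`C[C:5](C)([C:1](N)=O)[CH2:6][OH:4]`

Question: what does replacing the hydrogen on C1 by an amino group do to the four-membered-ring fragmentation of a hydroxymethyl carbonyl compound into an alkene and an acid?

Both reactants share one skeleton. C5 is a quaternary carbon bearing two methyl groups, the carbonyl carbon C1 and the methylene carbon C6, and C6 bears the hydroxyl oxygen O4. The amino member is `C[C:5](C)([C:1](N)=O)[CH2:6][OH:4]`, the hydrogen member is `C[C:5](C)([CH:1]=O)[CH2:6][OH:4]`. Between reactant and products, C1-O4 forms, C5-C1 breaks and C6-O4 breaks, and C5-C6 rises to a double bond. The reacting atoms C1, C5, C6 and O4 make a ring of four atoms at the saddle point. The varied group sits directly on C1, an atom that receives one bond and gives up another.

The forecaster reasoned that C1 acts as the electrophile toward the incoming oxygen. An aldehyde carbon should be open and ready to take that new bond. In the amide, the forecaster argued, the nitrogen lone pair is shared with the carbonyl group, which should leave the carbon reluctant to accept oxygen. It reasoned that part of this sharing would have to be given up as the carbon pyramidalises in the ring. The forecaster thought that nitrogen donation could help any positive charge on the carbon but expected the deactivation to outweigh it. One would expect the hydrogen member to react over the lower barrier, by a moderate margin.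

For the energies, energies are given in electronic energy at B3LYP-D3/TZVP in the gas phase, unless something else is named, and a barrier is counted from the reactant as the data set optimised it on its own. The energies are the RGD1 data set's own, at B3LYP-D3/TZVP; the set assigned each saddle point to its reaction with a trained classifier and reports no path followed from any of them at a DFT level; bond orders and charges are ours, at B3LYP-D3(BJ)/def2-SVP on the data set's geometries. On the two barriers: the blind forecast that the hydrogen member would have the lower barrier holds: the barrier in electronic energy at B3LYP-D3/TZVP in the gas phase (above the reactant as the data set optimised it on its own) for the hydrogen member, 59.7 kcal/mol, is lower than that for the amino member, 72.3 kcal/mol. The calculation gives the size of the effect directly: the barrier in electronic energy at B3LYP-D3/TZVP in the gas phase (above the reactant as the data set optimised it on its own) of the amino member lies 12.6 kcal/mol above that of the hydrogen member. On that gap: the blind forecast of 4.0 kcal/mol for the gap by which the hydrogen member would lie below the other, both barriers taken in electronic energy at B3LYP-D3/TZVP in the gas phase (above the reactant as the data set optimised it on its own), came out 8.6 kcal/mol too small.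

Now the two saddle points, bond by bond. For what comes next, the bond orders are of Wiberg's kind, in the IAO basis and the charges are IAO charges, at B3LYP-D3(BJ)/def2-SVP on the data set's geometries. The group stands on C1. The bond to ask about at once is the one that C1 receives, and the calculation finds that the two members are about the same in the C1-O4 distance, the charge on C6 and the charge on O4, all at the transition state. Next comes the bond that C1 gives up, where the calculation finds that C5-C1 at the transition state of the amino member, 1.98 Å, is longer than that bond at the transition state of the hydrogen member, 1.85 Å. On the charges at the two atoms of that bond, the charge on C1 at the transition state of the amino member, 0.52 e, is more positive than that at the transition state of the hydrogen member, 0.34 e, and the charge on C5 at the transition state of the hydrogen member, -0.05 e, is more positive than that at the transition state of the amino member, -0.08 e. Within the amino member, C1-O4 and C6-O4 are about equally far along at the transition state of the amino member. Within the hydrogen member, C6-O4 and C1-O4 are about equally far along at the transition state of the hydrogen member, and at the transition state of the hydrogen member, C5-C1 is less advanced than C6-O4. By the calculation, the transition state is central in both members. For the product side the calculation finds that the reaction energy in electronic energy at B3LYP-D3/TZVP in the gas phase (between the molecules of the two sides, each as the data set optimised it on its own) for the hydrogen member, 6.6 kcal/mol, is lower than that for the amino member, 14.1 kcal/mol. The remaining bond lies across the ring from the varied group, and there C6-O4 at the transition state of the amino member, 1.88 Å, is shorter than that bond at the transition state of the hydrogen member, 1.96 Å. Which C6-O4 distance goes with which barrier in this pair?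

In this pair the lower barrier in electronic energy at B3LYP-D3/TZVP in the gas phase goes with the longer C6-O4 distance at the transition state.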